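In `C1CC1[N+:7](=[CH2:9])[O-:4].NC(=O)[CH:1]=[CH2:6]>>NC(=O)[C@H:1]1[O:4][N:7](C2CC2)[CH2:9][CH2:6]1`, two bonds have to be made, C9-C6 and O4-C1, and none has to be broken; C9-N7 and C6-C1 each drop to a single bond. As drawn, from left to right, this step is a 1,3-dipolar cycloaddition of a nitrone to an alkene.

The molecule on the left, `[CH2:9]=[N+:7]([O-:4])C1CC1`, is the nitrone. Its nitrogen N7 carries a formal positive charge and three substituents: a cyclopropyl ring, O4, and the methylene carbon C9, joined to N7 by a double bond. O4 carries the formal negative charge and is bonded to N7 alone. The atoms C9, N7 and O4 make up the dipole, and its two ends, C9 and O4, are the atoms that take up new bonds. N7 itself forms no new bond. The second molecule, `[CH2:6]=[CH:1]C(N)=O`, is the alkene, acrylamide. Its double bond joins C1 and C6. C6 is a terminal methylene carbon; C1 bears one hydrogen and the primary amide group, attached through the carbonyl carbon. The amide group is drawn unchanged on both sides of the arrow. N7-O4 is drawn as a single bond on both sides too. The labels fix the pairing of the ends: the methylene end C9 of the nitrone meets the methylene end C6 of the alkene, and O4 meets the amide-bearing carbon C1. At the saddle point the reacting atoms form a ring of five atoms, and the transition state is endo, with the amide carbonyl group s-cis to the C6-C1 double bond. The product `NC(=O)[C@@H:1]1[CH2:6][CH2:9][N:7](C2CC2)[O:4]1` holds a new five-membered ring of C1, O4, N7, C9 and C6; N7 is now a neutral nitrogen bearing the cyclopropyl ring, and C1 a stereocentre bearing the amide group, one hydrogen and O4.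

The geometries come from B3LYP-D3(BJ)/def2-SVP; the barriers, electronic energies in the gas phase, count from the separated molecules. 4.6 kcal/mol at B3LYP-D3(BJ)/def2-SVP, 9.3 kcal/mol at B3LYP-D3(BJ)/def2-TZVP: this step's barrier moves by +4.7 kcal/mol between the two. Its class, 299 steps computed alike, has a median of +5.5 kcal/mol for that change, with eight of ten from +4.3 kcal/mol to +6.6 kcal/mol: this step lies inside that span. A next step of this class computed alike: its barrier at B3LYP-D3(BJ)/def2-SVP plus the class's median, give or take 1.2 kcal/mol, is what to expect at B3LYP-D3(BJ)/def2-TZVP: it held in eight of ten or more of these steps. This step's own sum, 10.1 kcal/mol, misses its barrier at B3LYP-D3(BJ)/def2-TZVP by 0.8 kcal/mol: within the allowance; with nothing added the two barriers lie 4.7 kcal/mol apart; this step is itself among the 299 steps counted.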